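`F[C@@H:7]([CH2:1][CH:5]=[CH2:9])[C:3](c1ccccc1)=[CH2:6]`

Look at the drawn reactant and read the groups off it. C7 carries a fluorine and one hydrogen, and it is bonded to C1 and to C3. C3 bears a phenyl ring and a double bond to the methylene end C6. C1 is a methylene group that links C7 to C5, and C5 is double-bonded to the methylene end C9. So you have a chain of six carbons with a double bond at each end and C1-C7 in the middle.

The step as drawn runs `F[C@@H:7]([CH2:1][CH:5]=[CH2:9])[C:3](c1ccccc1)=[CH2:6]>>F/[CH:7]=[C:3](/c1ccccc1)[CH2:6][CH2:9][CH:5]=[CH2:1]`.

The step drawn here, read from left to right, is a Cope rearrangement.

Which bonds change? Compare the two sides and you see that C9-C6 forms and C1-C7 breaks. C5-C1 rises to a double bond, C7-C3 rises to a double bond, C9-C5 drops to a single bond and C3-C6 drops to a single bond. In the calculation the reacting atoms form a ring of six atoms at the transition state, in a chair shape.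

From these structures one would expect a single transition state with no intermediate, and the path should run in one stage. The forecaster reasoned that the phenyl group on C3 should spread the radical character developing on that carbon. It reasoned that the barrier should therefore lie below that of an unsubstituted diene. The forecaster argued that the fluorine on C7 should weaken C1-C7 as well, which is probably mistaken, since a fluorine tends, if anything, to strengthen a C-C bond at its own carbon. It expected the phenyl group to pull the transition state toward the bonded side, with C9-C6 running ahead of the loss of C1-C7. The forecaster mistook the conjugation of the product's new double bond with the phenyl ring for a gain, though the reactant's C3-C6 double bond is already conjugated with that ring, and so thought that the step should run downhill. It concluded that such a step should have an early transition state.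

Now follow the path. For the calculation, energies are given in electronic energy at B3LYP-D3(BJ)/def2-SVP in the gas phase and a barrier is counted from the minimum at the reactant end of the path, unless something else is named. The charges are IAO charges and the bond orders are of Wiberg's kind, in the IAO basis.

Keep your eye on C9-C6 and C1-C7: the point at 2% of the stretch of the path in which the bonds change has an electronic energy at B3LYP-D3(BJ)/def2-SVP in the gas phase of 10.9 kcal/mol above the minimum at the reactant end of the path, with 2.58 Å for C9-C6 (bond order 0.07), 1.57 Å for C1-C7 (0.94).

How many stages does the path have? The blind forecast that the path would run in one stage holds: the path has a single stage.

Where does the transition state lie? 52% of the stretch of the path in which the bonds change lies before the transition state. The blind forecast that the transition state would be early does not hold: the two forming and breaking bonds have made 51% of their change in bond order at the transition state, on average: by that measure (under 40% early, over 60% late) it is central; where it lies on the way, in per cent of the stretch, is another measure.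

Do the two bonds change together or one after the other? The blind forecast that C9-C6 would change before C1-C7 along the path holds: along the path C1-C7 lags behind C9-C6.

Now read C9-C6 and C1-C7 once more: the point at 51% of the stretch of the path in which the bonds change has an electronic energy at B3LYP-D3(BJ)/def2-SVP in the gas phase of 30.5 kcal/mol above the minimum at the reactant end of the path, with 1.78 Å for C9-C6 (bond order 0.68), 1.76 Å for C1-C7 (0.69).

At 51% of that stretch the path is not yet at its end: the energy there lies 30.2 kcal/mol above the minimum at the product end of the path.

The step comes with a reaction energy that comes to 0.3 kcal/mol in electronic energy between the minima at the two ends of the path at B3LYP-D3(BJ)/def2-SVP in the gas phase.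

How high is the climb? The calculation gives a barrier that comes to 37.1 kcal/mol in electronic energy above the minimum at the reactant end of the path at ωB97M-V/def2-TZVP//B3LYP-D3(BJ)/def2-SVP in the gas phase. Beside it stands a barrier that comes to 30.5 kcal/mol in electronic energy above the minimum at the reactant end of the path at B3LYP-D3(BJ)/def2-SVP in the gas phase. The blind forecast of 27.0 kcal/mol for the barrier in electronic energy above the minimum at the reactant end of the path at B3LYP-D3(BJ)/def2-SVP in the gas phase turned out 3.5 kcal/mol too low.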